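`O=[c:9]1[o:2][n:3][c:1](-[c:7]2ccc(-c3ccco3)nc2)[o:4]1`

Which bonds must be made and broken among C7, N3, C1, O2, C9 and O4? You can read them off the reaction as drawn: `O=[c:9]1[o:2][n:3][c:1](-[c:7]2ccc(-c3ccco3)nc2)[o:4]1>>O=[C:9]=[O:2].c1coc(-c2cc[c:7]([N:3]=[C:1]=[O:4])cn2)c1`. The step drawn here, read from left to right, is a loss of carbon dioxide from a dioxazolone to an isocyanate (the Lossen type). One bond forms, C7-N3, and three break: C7-C1, N3-O2 and C9-O4. C7 passes from C1 to N3.

What do you have on the left? The reactant is `O=[c:9]1[o:2][n:3][c:1](-[c:7]2ccc(-c3ccco3)nc2)[o:4]1`, and its five-membered ring holds two carbons, two oxygens and one nitrogen. Go round it and you meet C9, O2, N3, C1 and O4, with O4 closing back onto C9. C9 also carries a carbonyl oxygen outside the ring, an atom without a label.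

What sits at C1? Its one substituent is a pyridine ring, joined through C7. C7 bears no hydrogen, and a single ring carbon separates it from the pyridine nitrogen. Opposite C7 in that ring stands the carbon next to the pyridine nitrogen, and this carbon carries a furan ring, attached through the furan carbon next to the furan oxygen.

And on the right? You have two molecules. One is carbon dioxide, `O=[C:9]=[O:2]`, built from C9, O2 and the carbonyl oxygen; here O2-C9 rises to a double bond. The other is the isocyanate `[O:4]=[C:1]=[N:3][c:7]1ccc(-c2ccco2)nc1`, in which the pyridine ring, through C7, now bears N3, and N3 is bonded to C1. In this molecule C1-O4 rises to a double bond, and O4 is the terminal atom of the chain.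

One set of geometries, optimised at B3LYP-D3(BJ)/def2-SVP, serves both levels; a reaction energy is the difference between the separate, relaxed molecules of the two sides; the energies are electronic, in the gas phase. This step's reaction energy is -41.0 kcal/mol at B3LYP-D3(BJ)/def2-SVP and -44.6 kcal/mol at B3LYP-D3(BJ)/def2-TZVP; the shift is -3.6 kcal/mol. For this class (256 counted steps), the median shift is -3.9 kcal/mol, with eight of ten between -4.5 kcal/mol and -3.5 kcal/mol; this step is among those counted and lies inside that span. Given a further step of the class, its reaction energy at B3LYP-D3(BJ)/def2-SVP less 3.9 kcal/mol stands for the one at B3LYP-D3(BJ)/def2-TZVP; the margin is 0.6 kcal/mol, as far as that span reaches from the median; such a margin covers the move from one level to the other and says nothing of the error left at the second. On this step: -41.0 kcal/mol less 3.9 kcal/mol gives -44.9 kcal/mol; the value computed at B3LYP-D3(BJ)/def2-TZVP is -44.6 kcal/mol; the difference, 0.3 kcal/mol, is inside the margin.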